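What did the forecaster have in front of it? It saw the structures, the bonds that change, the level and the medium. It saw no number of the calculation. So I start where it started, with the drawing.

The step as drawn is `Cl[C:2]1=[CH:1][C@@H:3]2[CH:10]=[CH:4][C@H:7]1[CH2:5][CH2:6]2>>Cl[c:2]1[cH:1][cH:3][cH:10][cH:4][cH:7]1.[CH2:5]=[CH2:6]`. As drawn, from left to right, this step is a retro-Diels-Alder loss of an alkene from a bicyclooctadiene to an arene.

I read the left side atom by atom. C3 and C7 are the two bridgeheads. C3 is bonded to C1, C10 and C6. C7 is bonded to C2, C4 and C5. The chlorine stands on C2, and C1 is its double-bond partner. A second double bond joins C4 and C10. The last bridge is C5 and C6, a plain two-carbon link.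

Now the right side. Two bonds break, C3-C6 and C7-C5. C5 and C6 leave as `C=C`. The chlorine stays on C2. The product `Clc1ccccc1` keeps a six-membered ring.

Now I retell the forecast, before any number. The forecaster reasoned that the two bridge bonds would let go in a single cyclic shift of six electrons. It expected both bonds to stretch to nearly the same length. The forecaster argued that the chlorine would slightly polarize the developing ring. It reasoned that this would leave C7-C5 marginally longer than C3-C6. The forecaster thought that the cage and the new benzene ring would lower the cost of the step. It argued that breaking two carbon-carbon single bonds would still have its price at the saddle. The forecaster reasoned that the ring at the saddle would still be unfinished. It reasoned that the bonds would have to stretch before the ring paid anything back. The forecaster concluded that the transition state would be central.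

Now I turn to the calculation, one item at a time. Lengths come first. I take C3-C6. The optimised structures give C3-C6 measuring 1.57 Å at the reactant end of the path and C3-C6 measuring 2.11 Å at the transition state. The forecast of 2.22 Å for C3-C6 came out 0.11 Å too long, which counts as a hit.

I move to the other bridge. The calculation has C7-C5 measuring 1.57 Å at the reactant end of the path and C7-C5 measuring 2.09 Å at the transition state. The forecast of 2.25 Å for C7-C5 came out 0.16 Å too long. Side by side, C3-C6 at the transition state, 2.11 Å, and C7-C5, 2.09 Å, are about the same.

Next question: how high is the saddle? The level is ωB97X-D/def2-SVP//B3LYP-D3(BJ)/def2-SVP in the gas phase and the energies are given in electronic energy, unless something else is named; a barrier is counted from the reactant at its lowest located minimum. I look at the medium first. Going from the gas phase to the SMD (solvation model based on density) continuum model of acetonitrile at B3LYP-D3(BJ)/def2-SVP, in electronic energy, moves the barrier, counted from the reactant at its lowest located minimum, by 0.2 kcal/mol, which counts as about the same. Going from the gas phase to the SMD (solvation model based on density) continuum model of toluene at B3LYP-D3(BJ)/def2-SVP, in electronic energy, moves the barrier, counted from the reactant at its lowest located minimum, by 0.5 kcal/mol, which counts as about the same. Now the method. Keeping the structures of the saddle point and of the minima on both sides as B3LYP-D3(BJ)/def2-SVP gave them, the barrier in electronic energy above the reactant at its lowest located minimum in the gas phase is 29.3 kcal/mol at B3LYP-D3(BJ)/def2-SVP, 30.3 kcal/mol at B3LYP/6-31G(d), 26.7 kcal/mol at B3LYP-D3(BJ)/def2-TZVP, 35.0 kcal/mol at M06-2X/6-31G(d) and 37.9 kcal/mol at ωB97X-D/def2-SVP. The blind forecast of 34.0 kcal/mol for the barrier in electronic energy above the reactant at its lowest located minimum at ωB97X-D/def2-SVP//B3LYP-D3(BJ)/def2-SVP in the gas phase came out 3.9 kcal/mol too low.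

How far have the bonds come at the saddle? I need a measure. By bond order is meant the Wiberg bond order in the IAO basis, by charge the IAO charge, at B3LYP-D3(BJ)/def2-SVP. I begin with the ring. Around C3 the ring shows C3-C1 with a bond order of 1.20 at the transition state and C3-C10 with a bond order of 1.20. Around C7 the values are C2-C7 with a bond order of 1.18 and C7-C4 with a bond order of 1.20. The two drawn double bonds stand at C1-C2 with a bond order of 1.63 and C4-C10 with a bond order of 1.67. The departing pair has C5-C6 with a bond order of 1.43. The two bonds that break have C3-C6 with a bond order of 0.47 and C7-C5 with a bond order of 0.48. The bond order of C3-C6 at the transition state, 0.47, and that of C7-C5, 0.48, are about the same.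

Then the path itself. The path has a single stage, and along the path C3-C6 and C7-C5 change together. At the transition state, C3-C6 and C7-C5 are about equally far along. The calculation assigns a synchronicity of 0.99 at the transition state. Bond by bond, C3-C6 stands at 51% of its change in bond order at the transition state, and C7-C5 stands at 49% of its change in bond order. On average the two breaking bonds stand at 50% of their change in bond order. On the look of the saddle, the blind forecast that the transition state would be central holds: this is a central transition state. With the geometries unchanged, a better level, ωB97M-V/def2-TZVP, gives this step a barrier of 35.6 kcal/mol.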